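The reactant `O=[CH:5][CH2:8][NH:3][OH:4]` carries an aldehyde group at C5. C5 is joined to the methylene carbon C8, C8 to the nitrogen N3, and N3 bears one hydrogen and the hydroxyl oxygen O4. The products are `[NH:3]=[CH2:8]` and `O=[CH:5][OH:4]`.

Which bonds must change? C5-O4 forms. C8-C5 breaks. N3-O4 breaks. C8-N3 rises to a double bond. The four reacting atoms O4, N3, C8 and C5 make up a ring of four atoms at the transition state.

What would one expect from the structures alone? The forecaster reasoned that a ring of four atoms in which all bonds change at once is electronically unfavourable, so the climb should be high. It thought that the lone pair on O4 could begin an addition to the aldehyde carbon C5, and that this should soften the climb somewhat. The forecaster reasoned that the nitrogen-oxygen bond would be intrinsically weak and would sit directly on the oxygen that makes the new bond, so it expected N3-O4 to change before C8-C5. The forecaster pictured a path in two stages: the addition of O4 to C5 with N3-O4 giving way would come first, and the rupture of C8-C5 would come second. The forecaster judged that the new bonds are stronger than the ones given up, though only moderately so, and it expected a central transition state.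

Two conventions are needed for the walk along the path. For the energies, energies are given in electronic energy at B3LYP-D3(BJ)/def2-SVP in the gas phase, unless something else is named, and a barrier is counted from the minimum at the reactant end of the path. For the bonds, bond orders are Wiberg bond orders in the IAO basis.

Where do the three bonds of the ring stand near the reactant end? The thing to look at is the distance between O4 and C5, set beside the two bonds that will be given up. The calculation finds that 2% into the stretch of the path in which the bonds change, the electronic energy at B3LYP-D3(BJ)/def2-SVP in the gas phase stands at 15.6 kcal/mol above the minimum at the reactant end of the path; C5-O4 is 2.08 Å long (bond order 0.12), C8-C5 is 1.54 Å long (0.94), N3-O4 is 1.50 Å long (0.96).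

Where does the top of the path lie? According to the calculation, the transition state comes at 49% of the stretch of the path in which the bonds change. On its position: the blind forecast that the transition state would be central holds: judged by how far the bond changes have come, the transition state is central.

How high is that top? The calculation gives a barrier of 50.7 kcal/mol in electronic energy above the minimum at the reactant end of the path at B3LYP-D3(BJ)/def2-SVP in the gas phase. With the second functional on the same geometry it gives a barrier of 56.9 kcal/mol in electronic energy above the minimum at the reactant end of the path at ωB97M-V/def2-TZVP//B3LYP-D3(BJ)/def2-SVP in the gas phase. On the height: the blind forecast of 44.0 kcal/mol for the barrier in electronic energy above the minimum at the reactant end of the path at B3LYP-D3(BJ)/def2-SVP in the gas phase came out 6.7 kcal/mol too low.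

Do the bonds change one after the other? At the top itself, N3-O4 is further along than C8-C5 at the transition state. On the sequence along the path: the blind forecast that N3-O4 would change before C8-C5 along the path stays open: the calculation does not settle it. On the number of stages: the forecast that the path would run in two stages does not hold: along the path the bonds change in one stage.

What is left to look at near the product end? The same three distances again, now with O4 bound to C5 and the two fragments coming apart. In the calculation, 96% into the stretch of the path in which the bonds change, the electronic energy at B3LYP-D3(BJ)/def2-SVP in the gas phase stands at 3.3 kcal/mol above the minimum at the reactant end of the path; C5-O4 is 1.40 Å long (bond order 0.98), C8-C5 is 2.22 Å long (0.07), N3-O4 is 2.23 Å long (0.02).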